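The bonds to make and break, in `[H]/[N:2]=[C:7](\C)C[CH2:6][C:8](C)(C)[NH2:5]>>C[C:8](C)=[NH:5].C[C:7]1([NH2:2])C[CH2:6]1`: C6-C7 and N2-H5 form, C8-C6 and N5-H5 break. What is called its class here: steps of two public data sets, computed anew, whose bonds form, break and change in order between the same elements and in the same pattern as this one's.

Start from the single reactant, `[H]/[N:2]=[C:7](\C)C[CH2:6][C:8](C)(C)[NH2:5]`, an open chain with a nitrogen group at each end. At one end stands C7, a carbon that carries a methyl group and a double bond to N2. N2 bears one hydrogen, which makes this end an imine. At the other end stands C8, a carbon with no hydrogen of its own: its four bonds go to two methyl groups, to C6 and to N5. N5 is the nitrogen of a primary amine with two hydrogens, and H5 is one of those two. Two methylene groups link C7 and C8: an unlabelled one attached to C7, and C6 attached to C8. Along the chain, C6 and C7 are joined through that unlabelled carbon.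

Two things change places in this step: H5 passes from N5 to N2, and C6 passes from C8 to C7. At the saddle point N2, C7, C6, C8, N5 and H5 form a ring of six atoms.

C8-N5 rises to a double bond, and that end of the molecule leaves as `C[C:8](C)=[NH:5]`: C8 with its two methyl groups, N5 with one hydrogen. C7-N2 drops to a single bond, and the rest of the chain closes to `C[C:7]1([NH2:2])C[CH2:6]1`, a new three-membered ring of C7, C6 and the unlabelled methylene carbon, with C7 bearing the methyl group and an amino group whose nitrogen N2 has two hydrogens, the former H5 among them.

Electronic energies in the gas phase, barriers from the minimum at the reactant end of the path; both levels on geometries from B3LYP-D3(BJ)/def2-SVP. At M06-2X/def2-TZVP this step's barrier is 72.6 kcal/mol, at ωB97M-V/def2-TZVP 73.3 kcal/mol: a move by +0.7 kcal/mol. The class's own record, 42 steps computed alike: a median move of +0.7 kcal/mol, eight of ten from -0.6 kcal/mol to +1.6 kcal/mol: this step lies inside that span. What to allow for on a next step of this class computed alike: 1.3 kcal/mol around the barrier at M06-2X/def2-TZVP with the class's median added, as in eight of ten or more of these steps. On this step itself 72.6 kcal/mol with the median added gives 73.3 kcal/mol, 0.0 kcal/mol from the 73.3 kcal/mol at ωB97M-V/def2-TZVP: within that allowance; with nothing added the two barriers lie 0.7 kcal/mol apart; this step is one of the 42 steps counted.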